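What could the forecaster see? It saw the two structures, the bonds that change, the level and the medium. What could it not see? Any number of the calculation. I begin where it began, with the drawing: `C[S-:1].C[S@+:6](CC1CC1)[CH3:3]>>C[S:1][CH3:3].C[S:6]CC1CC1`.

As drawn, from left to right, this step is a bimolecular nucleophilic substitution at an onium salt by an anion.

Partner A is `C[S-:1]`, which bears S1, and partner B is `C[S+:6]([CH3:3])CC1CC1`, which bears C3 and S6.

I read the drawing myself before anything else. S1 bears a methyl group and the negative charge. S6 bears the positive charge and three carbon groups: a methyl group, the cyclopropylmethyl group and the methyl group C3. C3 carries three hydrogens and is the carbon that changes partners. S1-C3 forms. C3-S6 breaks. On the right, S1 stands between two methyl groups. S6 keeps its methyl group and the cyclopropylmethyl group. The three-membered ring is drawn the same on both sides. Both products are neutral. That is all the drawing gives me, and I move on.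

Now the forecaster's line of thought, kept short. The forecaster reasoned that a methyl carbon should be an open site for attack. It reasoned that a neutral sulfide leaving a positive sulfur would be a very good leaving group. The forecaster thought the groups on S6 would stay out of the reaction. It judged S1 and the methyl carbon C3 to be a soft, well matched pair. The forecaster expected the loss of charge to lower the barrier further. From these points the forecaster inferred a single figure for the barrier.

Next, the geometry. The forecaster mistakenly argued that S1 and S6 were nearly identical in kind, though S1 is an anionic thiolate sulfur and S6 a cationic sulfonium sulfur. It inferred that the saddle point should be close to symmetric. It expected S1-C3 to be slightly longer than C3-S6 at that point. The forecaster thought, again mistakenly, that a methyl transfer from sulfur to sulfur should be symmetric by nature, though here a thiolate displaces a neutral sulfide, and it concluded that the transition state would be central.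

Time for the calculation. I need one convention in place: unless something else is named, barriers are counted from the separated molecules and given in electronic energy, in a conductor-like polarizable continuum model of acetonitrile, at ωB97M-V/def2-TZVP//B3LYP-D3(BJ)/ma-def2-SVP (with p functions on hydrogen); the geometries were optimised in that medium too.

How high is the climb? The barrier in electronic energy above the separated molecules in a conductor-like polarizable continuum model of acetonitrile, always with the saddle point and the minima on both sides as optimised at B3LYP-D3(BJ)/ma-def2-SVP (with p functions on hydrogen), comes to 9.0 kcal/mol at B3LYP-D3(BJ)/ma-def2-SVP (with p functions on hydrogen), 8.0 kcal/mol at B3LYP-D3(BJ)/def2-TZVP, 10.3 kcal/mol at PBE0-D3(BJ)/def2-TZVP, 14.5 kcal/mol at ωB97X-D/def2-TZVP and 13.6 kcal/mol at ωB97M-V/def2-TZVP. The blind forecast of 10.0 kcal/mol for the barrier in electronic energy above the separated molecules at ωB97M-V/def2-TZVP//B3LYP-D3(BJ)/ma-def2-SVP (with p functions on hydrogen) in a conductor-like polarizable continuum model of acetonitrile lies 3.6 kcal/mol under the calculated value.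

I fix that number and look at the two ends of the step. The step as a whole carries a -31.2 kcal/mol reaction energy at ωB97M-V/def2-TZVP//B3LYP-D3(BJ)/ma-def2-SVP (with p functions on hydrogen) in a conductor-like polarizable continuum model of acetonitrile, in electronic energy, between the separate, relaxed molecules of the two sides.

What does the climb consist of? I split the saddle point into its two partners. The 0.1 kcal/mol of electronic energy to distort partner A, the 20.3 kcal/mol of electronic energy to distort partner B and the electronic interaction energy of -11.4 kcal/mol between them add up to the barrier of 9.0 kcal/mol in electronic energy above the separated molecules at B3LYP-D3(BJ)/ma-def2-SVP (with p functions on hydrogen) in a conductor-like polarizable continuum model of acetonitrile.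

Now the orbitals of the separated partners. Partner A has the HOMO of partner A at -4.9 eV at B3LYP-D3(BJ)/ma-def2-SVP (with p functions on hydrogen). Partner B has the LUMO of partner B at -0.4 eV at B3LYP-D3(BJ)/ma-def2-SVP (with p functions on hydrogen). Which pairing stands closest? The gap from the HOMO of partner A to the LUMO of partner B at B3LYP-D3(BJ)/ma-def2-SVP (with p functions on hydrogen), 4.6 eV, is smaller than the gap from the HOMO of partner B to the LUMO of partner A at B3LYP-D3(BJ)/ma-def2-SVP (with p functions on hydrogen), 8.9 eV.

I turn to the geometry of the saddle point, and I check its character before its lengths. The optimised structure has a single imaginary frequency of 494i cm-1. Along the path the bonds change in one stage.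

I start with the forming bond. For scale I note an S1-C3 distance of 1.82 Å at the product end of the path. In the optimised saddle point this bond has an S1-C3 distance of 2.57 Å at the transition state. The forecast of 2.42 Å for S1-C3 is 0.15 Å shorter than the calculated value and counts as a hit.

Next comes the breaking bond. For scale again I note a C3-S6 distance of 1.81 Å at the reactant end of the path. The computed saddle point shows a C3-S6 distance of 2.23 Å at the transition state. The forecast of 2.30 Å for C3-S6 is 0.07 Å longer than the calculated value and counts as a hit. I set the two lengths side by side. S1-C3 at the transition state, 2.57 Å, is longer than C3-S6, 2.23 Å.

One question remains: what does the transition state look like? I need a second convention for it: by bond order is meant the Wiberg bond order in the IAO basis, at B3LYP-D3(BJ)/ma-def2-SVP (with p functions on hydrogen). The saddle point carries an S1-C3 bond order of 0.40 at the transition state and a C3-S6 bond order of 0.55. How far have the two bonds come? S1-C3 stands at 38% of its change in bond order, and C3-S6 stands at 45% of its change in bond order. On average the two forming and breaking bonds stand at 42% of their change in bond order. The calculation adds a synchronicity of 0.92 at the transition state. I look at the motion over the barrier as well. In that motion, S1-C3 makes up 49% of the stretching of the two forming and breaking bonds in the imaginary mode, and C3-S6 makes up 51% of the stretching of the two forming and breaking bonds in the imaginary mode. The blind forecast that the transition state would be central holds: the saddle point is central.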